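The two reactants are `FC(F)(F)[C:2]#[N+:7][O-:6]` and `COC(=O)[C:5](F)=[CH2:1]`. In the first, C2 carries a trifluoromethyl group and is triply bonded to N7, which bears a formal positive charge; O6, attached to N7, bears the negative one. In the second, C5 holds both a fluorine atom and a methyl ester group, while C1 is an unsubstituted methylene end. The product `COC(=O)[C@@:5]1(F)[C:2](C(F)(F)F)=[N:7][O:6][CH2:1]1` contains a five-membered ring. To reach it, C2-C5 forms and O6-C1 forms, C2-N7 drops to a double bond and C5-C1 drops to a single bond. At the saddle point the reacting atoms form a ring of five atoms, with the ester carbonyl group s-cis to the reacting C5-C1 double bond.

How high is the barrier of this step, and how does its value depend on the kind of energy and on the starting point of the count? A convention is needed at this point: energies are given in electronic energy at ωB97M-V/def2-TZVP//B3LYP-D3(BJ)/def2-SVP in the gas phase, unless something else is named, and a barrier is counted from the separated molecules. Within that convention the cycloaddition has a 13.8 kcal/mol barrier in electronic energy above the separated molecules at ωB97M-V/def2-TZVP//B3LYP-D3(BJ)/def2-SVP in the gas phase.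

What does each thermal term do to this number? As a start, going from electronic energy to electronic energy with zero-point energy at B3LYP-D3(BJ)/def2-SVP in the gas phase moves the barrier, counted from the separated molecules, by 0.5 kcal/mol, which counts as about the same. The next kind of energy is the enthalpy. The enthalpy of activation is the difference in enthalpy between the transition state and the chosen reference state, that is, the electronic energy difference together with zero-point and thermal contributions. For the present case, going from electronic energy to enthalpy at B3LYP-D3(BJ)/def2-SVP in the gas phase moves the barrier, counted from the separated molecules, by 0.1 kcal/mol, which counts as about the same. The free energy is a different matter: the computed value is a 28.3 kcal/mol barrier in free energy (harmonic, 1 atm) above the separated molecules at ωB97M-V/def2-TZVP//B3LYP-D3(BJ)/def2-SVP in the gas phase. How are the low vibrational modes to be handled? With the alternative treatment the step shows a 28.5 kcal/mol barrier in free energy (low modes after Grimme, 1 atm) above the separated molecules at ωB97M-V/def2-TZVP//B3LYP-D3(BJ)/def2-SVP in the gas phase. Which standard state is meant? With the other standard state and the harmonic treatment, the result is a 26.4 kcal/mol barrier in free energy (harmonic, 1 M) above the separated molecules at ωB97M-V/def2-TZVP//B3LYP-D3(BJ)/def2-SVP in the gas phase.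

From where is the barrier counted? With the second starting point, the same saddle point represents an 18.2 kcal/mol barrier in electronic energy above the complex of the two partners at ωB97M-V/def2-TZVP//B3LYP-D3(BJ)/def2-SVP in the gas phase. In free energy the corresponding quantity is a 21.9 kcal/mol barrier in free energy (harmonic, 1 atm) above the complex of the two partners at ωB97M-V/def2-TZVP//B3LYP-D3(BJ)/def2-SVP in the gas phase. At the level of the geometry optimisation, counted from the complex of the two partners the barrier in electronic energy at B3LYP-D3(BJ)/def2-SVP in the gas phase is 6.9 kcal/mol higher than counted from the separated molecules. The depth of the complex is no sharp number here: in a double-zeta basis close partners borrow each other's basis functions, and that lowers both the complex and the transition state by a few kcal/mol against the separated molecules.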